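Let us start with what is drawn. Partner A is `[N-:8]=[N+:4]=[N:1]c1ccc(C(F)(F)F)cc1`, which bears N1, N4 and N8, and partner B is `[CH2:2]=[CH:3]C`, which bears C2 and C3. In `FC(F)(F)c1ccc([N:1]=[N+:4]=[N-:8])cc1` the nitrogen N1 is the one attached to the benzene ring, and that ring carries a trifluoromethyl group opposite to it. N4 is the middle nitrogen with the formal positive charge, and N8 is the open end with the formal negative charge. In `C[CH:3]=[CH2:2]` the carbon C3 carries the methyl group, while C2 is the methylene end. The product `C[C@@H:3]1[N:1](c2ccc(C(F)(F)F)cc2)[N:4]=[N:8][CH2:2]1` is a ring of five atoms. To get there, N1-C3 forms and N8-C2 forms, and the double bonds C3-C2 and N1-N4 each drop to a single bond.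

What would one say from the drawing alone? The forecaster reasoned that the trifluoromethyl group pulls electrons out of the azide and that the methyl group pushes the alkene's occupied orbital up, so that the main donation should run from alkene to azide. It thought that N8-C2 would be the more developed bond at the saddle point, since it joins the open methylene end. The forecaster expected N1-C3 to be the longer contact, since it would join the methyl-bearing carbon to the aryl-bearing nitrogen. For the barrier, the forecaster argued that azides should add slowly to plain alkenes and that bringing two molecules into one should cost entropy.

Now we look at the saddle point itself, where the reacting atoms form a ring of five atoms. In the optimised structure, N1-C3 at the transition state, 2.22 Å, is longer than N8-C2, 2.09 Å. On the aryl side, the blind forecast of 2.35 Å for N1-C3 at the transition state is 0.13 Å longer than the calculated value and counts as a hit. The forecast of 2.05 Å for N8-C2 is 0.04 Å shorter than the calculated value and counts as a hit. Before we talk about how far the bonds have come, a word on terms: by bond order is meant the Wiberg bond order in the IAO basis, by charge the IAO charge, at B3LYP-D3(BJ)/def2-SVP. We then find that N1-C3 has made 30% of its change in bond order at the transition state and that N8-C2 has made 39% of its change in bond order. As to which of them is further on, the blind forecast that N8-C2 would be further along than N1-C3 at the transition state has the numbers leaning in its favour: they put N8-C2 ahead, though not by enough on every measure for a firm call. Where on the way from reactants to product does this structure lie? The saddle point is early, and along the path the bonds change in one stage.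

Which partner gives electrons? The calculation says that partner B has given up 0.12 e of charge at the transition state.

What does bending each partner into shape cost? Here the electronic distortion energy of partner A at B3LYP-D3(BJ)/def2-SVP in the gas phase, 22.1 kcal/mol, is larger than that of partner B, 6.6 kcal/mol.

Only now the height of the climb, and the convention for it: what follows is free energy (harmonic, 1 M) at ωB97M-V/def2-TZVP on geometries from B3LYP-D3(BJ)/def2-SVP in the gas phase wherever nothing else is named, with each barrier counted from the separated molecules. The step has a 30.4 kcal/mol barrier in free energy (harmonic, 1 M) above the separated molecules at ωB97M-V/def2-TZVP//B3LYP-D3(BJ)/def2-SVP in the gas phase. Set against that figure, the blind forecast of 25.5 kcal/mol for the barrier in free energy (harmonic, 1 M) above the separated molecules at ωB97M-V/def2-TZVP//B3LYP-D3(BJ)/def2-SVP in the gas phase lies 4.9 kcal/mol under the calculated value. The step ends at the ring with a -16.1 kcal/mol reaction energy in free energy (harmonic, 1 M) between the separate, relaxed molecules of the two sides at ωB97M-V/def2-TZVP//B3LYP-D3(BJ)/def2-SVP in the gas phase.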